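`COC[C:9]1=[CH:8][CH2:4][S:3](=O)(=O)[CH2:6][CH:7]=[C:5]1C`

How high is the barrier of this step, and what becomes of that number when the kind of energy, the level of theory and the medium change? The seven-membered ring holds S3, which carries two oxygens and is bonded to the methylene carbons C4 and C6. C4 is attached to C8, and C8 is doubly bonded to C9, which bears the methoxymethyl group. C6 is attached to C7, and C7 is doubly bonded to C5, which bears the methyl group. C9 and C5 are joined directly. The reaction as drawn is `COC[C:9]1=[CH:8][CH2:4][S:3](=O)(=O)[CH2:6][CH:7]=[C:5]1C>>COC/[C:9]([CH:8]=[CH2:4])=[C:5](\C)[CH:7]=[CH2:6].O=[S:3]=O`. C4-S3 and C6-S3 break, C4-C8, C9-C5 and C7-C6 rise to double bonds, and C8-C9 and C5-C7 drop to single bonds.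

As drawn, from left to right, this step is a cheletropic loss of sulfur dioxide from a 2,7-dihydrothiepine 1,1-dioxide to a hexa-1,3,5-triene whose middle double bond is cis along the chain. In the triene that forms, the chain runs cis through the middle double bond, so the two other groups on that bond, one of them a methyl group, stand cis to each other; whether the bond is labelled E or Z depends only on the priority ranks of its groups.

How high does the saddle point stand? Which way does each kind of energy move the number? What do other levels give on the same geometries, and what does a continuum solvent do? As a convention, energies are given in electronic energy at ωB97M-V/def2-TZVP//B3LYP-D3(BJ)/def2-SVP in the gas phase, unless something else is named, and a barrier is counted from the reactant at its lowest located minimum. The saddle point stands at a 40.5 kcal/mol barrier above the reactant at its lowest located minimum, in electronic energy at ωB97M-V/def2-TZVP//B3LYP-D3(BJ)/def2-SVP in the gas phase.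

The ladder of energy kinds starts from this bare value, and its first rung is a 37.4 kcal/mol barrier above the reactant at its lowest located minimum, in electronic energy with zero-point energy at ωB97M-V/def2-TZVP//B3LYP-D3(BJ)/def2-SVP in the gas phase. Its next rung is a 38.1 kcal/mol barrier above the reactant at its lowest located minimum, in enthalpy at ωB97M-V/def2-TZVP//B3LYP-D3(BJ)/def2-SVP in the gas phase. Free energy comes next, with a 35.7 kcal/mol barrier above the reactant at its lowest located minimum, in free energy (harmonic, 1 atm) at ωB97M-V/def2-TZVP//B3LYP-D3(BJ)/def2-SVP in the gas phase. The treatment of low modes after Grimme places the entropy of each vibration between that of a harmonic oscillator and that of a free rotor, closer to the rotor the softer the vibration, while zero-point energy and enthalpy stay harmonic. That treatment gives a 36.1 kcal/mol barrier above the reactant at its lowest located minimum, in free energy (low modes after Grimme, 1 atm) at ωB97M-V/def2-TZVP//B3LYP-D3(BJ)/def2-SVP in the gas phase. The standard state is the final rung, and the harmonic treatment has a 35.7 kcal/mol barrier above the reactant at its lowest located minimum, in free energy (harmonic, 1 M) at ωB97M-V/def2-TZVP//B3LYP-D3(BJ)/def2-SVP in the gas phase. The treatment after Grimme has a 36.1 kcal/mol barrier above the reactant at its lowest located minimum, in free energy (low modes after Grimme, 1 M) at ωB97M-V/def2-TZVP//B3LYP-D3(BJ)/def2-SVP in the gas phase.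

Now the geometries stay and the level changes. Keeping the structures of the saddle point and of the minima on both sides as B3LYP-D3(BJ)/def2-SVP gave them, the barrier in electronic energy above the reactant at its lowest located minimum in the gas phase is 23.2 kcal/mol at B3LYP-D3(BJ)/def2-SVP, 24.0 kcal/mol at B3LYP/6-31G(d), 35.8 kcal/mol at M06-2X/6-31G(d) and 40.5 kcal/mol at ωB97M-V/def2-TZVP. Against the level of the geometries themselves, going from B3LYP-D3(BJ)/def2-SVP to B3LYP/6-31G(d)//B3LYP-D3(BJ)/def2-SVP, in electronic energy in the gas phase, moves the barrier, counted from the reactant at its lowest located minimum, by 0.8 kcal/mol, which counts as about the same. On the same comparison, going from B3LYP-D3(BJ)/def2-SVP to M06-2X/6-31G(d)//B3LYP-D3(BJ)/def2-SVP, in electronic energy in the gas phase, raises the barrier, counted from the reactant at its lowest located minimum, by 12.6 kcal/mol.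

Two solvents remain, each in two continuum models. For the first solvent, at B3LYP-D3(BJ)/def2-SVP, in electronic energy, a conductor-like polarizable continuum model of acetonitrile in place of the gas phase raises the barrier, counted from the reactant at its lowest located minimum, by 1.2 kcal/mol. Its second model enters here: at B3LYP-D3(BJ)/def2-SVP, in electronic energy, the SMD (solvation model based on density) continuum model of acetonitrile in place of the gas phase raises the barrier, counted from the reactant at its lowest located minimum, by 1.3 kcal/mol. For the second solvent, at B3LYP-D3(BJ)/def2-SVP, in electronic energy, a conductor-like polarizable continuum model of toluene in place of the gas phase moves the barrier, counted from the reactant at its lowest located minimum, by 0.7 kcal/mol, which counts as about the same. Its second model enters here as well: at B3LYP-D3(BJ)/def2-SVP, in electronic energy, the SMD (solvation model based on density) continuum model of toluene in place of the gas phase moves the barrier, counted from the reactant at its lowest located minimum, by 0.5 kcal/mol, which counts as about the same.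

The step has a reaction energy of 11.8 kcal/mol between the minima at the two ends of the path, in electronic energy at B3LYP-D3(BJ)/def2-SVP in the gas phase. The step also has a reaction energy of 25.8 kcal/mol between the minima at the two ends of the path, in electronic energy at ωB97M-V/def2-TZVP//B3LYP-D3(BJ)/def2-SVP in the gas phase.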